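The bonds to make and break can be read straight off the reaction: `CC(C)/[CH:3]=[S+:6]/[O-:9].COC(=O)OC[C:2]#[CH:1]>>COC(=O)OC[C:2]1=[CH:1][O:9][S:6][C@H:3]1C(C)C`. Two bonds are new, C3-C2 and O9-C1. Nothing comes apart completely: C3-S6 drops to a single bond, C2-C1 drops to a double bond, and S6-O9 is drawn as a single bond on both sides of the arrow.

Now look at what each partner brings. In `CC(C)/[CH:3]=[S+:6]/[O-:9]`, C3 carries one hydrogen and an isopropyl group and is double-bonded to S6. S6 bears a formal plus charge, and O9, bonded only to S6, bears a formal minus charge. That gives a chain of three atoms, C3, S6 and O9, and its two ends, C3 and O9, are the atoms that take the new bonds. In `[CH:1]#[C:2]COC(=O)OC`, the triple bond stands at the end of the chain: C1 carries the terminal hydrogen, and C2 carries a methylene group that leads through oxygen to the methyl carbonate group. No bond of the carbonate group changes, and no bond of the isopropyl group does either.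

The drawing also says which end goes where. C3 joins C2, the alkyne carbon with the substituent, and O9 joins C1, the alkyne carbon with the hydrogen. The product `COC(=O)OC[C:2]1=[CH:1][O:9][S:6][C@H:3]1C(C)C` is a five-membered ring running C2, C1, O9, S6, C3 and back to C2. The formal charges are gone, the ring sulfur is bonded to O9 and C3, the double bond lies between C2 and C1 inside the ring, and C3 is a stereocentre that holds the isopropyl group.

At the saddle point the reacting atoms form a ring of five atoms. For a chemist who wants to run this, the plain question is how high the climb to that saddle point is.

No structure was relaxed in a solvent: each number there rests on single points at the gas-phase geometries and is set against the gas phase; energies are electronic, at B3LYP-D3(BJ)/def2-SVP, the barrier counted from the complex of the two partners; 0.5 kcal/mol or less counts as about the same. In the calculation, the closing of the ring carries a barrier of 20.8 kcal/mol in the gas phase. For acetonitrile, the conductor-like model lowers the barrier by 0.1 kcal/mol; SMD lowers it by 0.5 kcal/mol: both count as about the same as in the gas phase. For toluene, the conductor-like model leaves the barrier unchanged to the tenth of a kcal/mol; SMD lowers it by 0.1 kcal/mol: both count as about the same as in the gas phase. Between the two solvents in the conductor-like model the barrier differs by 0.1 kcal/mol, which counts as about the same. The charges are IAO charges. The labelled atoms are C3, S6 and O9 of the sulfur partner and C1 and C2 of the alkyne; at them C3-C2 and O9-C1 form, C3-S6 drops to a single bond and C2-C1 drops to a double bond, with S6-O9 drawn single on both sides. At the transition state the labelled atoms bear 0.40 e less charge, signs aside, than at the reactant end of the path. Take 100 steps computed alike whose labelled atoms bear over 0.10 e less charge, signs aside, at the transition state: acetonitrile in the conductor-like model lowers the barrier in 31 of them, leaves it about the same in 35 and raises it in 34; this step is among the 35 with about the same barrier; in SMD acetonitrile leaves this step's barrier about the same.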